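Which bonds have to be made and broken in `C[N:7](C)/[C:8](O)=[C:4](/N)[C:2]#N>>C[N:7](C)[C:2]#N.N[C:4]#[C:8]O`, and how far apart do two calculations place the barrier of this step?

The class of this step gathers steps that start from one molecule, drawn from a public data set and recomputed alike, in each of which, as here, a carbon-nitrogen bond forms, a carbon-carbon bond breaks, a carbon-nitrogen bond breaks and a carbon-carbon double bond becomes a triple bond. In the steps of one class the same bonds change and the same ones share an atom; the members have at most 10 non-hydrogen atoms.

Start with the reactant, an open-chain alkene in which four groups sit on the double bond between C8 and C4. C8 bears a hydroxyl group and the dimethylamino nitrogen N7. C4 bears an amino group and a cyano group, whose carbon is C2. The drawing puts N7 and the cyano group on the same side of that double bond, and the molecule carries no formal charge. Now the labels. N7-C8 breaks and C4-C2 breaks, so the dimethylamino group and the cyano group both part from the alkene carbons. N7-C2 forms, and C8-C4 rises to a triple bond. At the saddle point the reacting atoms N7, C8, C4 and C2 form a ring of four atoms. One molecule becomes two. The first product is dimethylcyanamide, in which N7 now bears the cyano carbon C2. The second is an alkyne with a new triple bond between C4 and C8, where C4 now bears the amino group and the triple bond, and C8 the hydroxyl group and the triple bond.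

Counted from the minimum at the reactant end of the path: electronic energies, gas phase, geometries from B3LYP-D3(BJ)/def2-SVP throughout. This step's barrier is 97.3 kcal/mol at M06-2X/def2-TZVP and 93.9 kcal/mol at ωB97M-V/def2-TZVP: it moves by -3.4 kcal/mol. That move has a median of -1.4 kcal/mol in its class (56 steps computed alike) and runs from -2.4 kcal/mol to -0.4 kcal/mol in eight of ten: this step lies under the lower end of that span. The barrier at M06-2X/def2-TZVP with the class's median added came within 1.0 kcal/mol of the barrier at ωB97M-V/def2-TZVP in eight of ten or more of these steps: allow for as much on a next step of the class. With nothing added this step's barriers at M06-2X/def2-TZVP and at ωB97M-V/def2-TZVP lie 3.4 kcal/mol apart; the class's median added gives a sum of 95.9 kcal/mol, 2.0 kcal/mol away: outside the allowance. The 56 steps counted include this step.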